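`C[C:6](=[CH2:2])[C:5](F)=[CH2:9].Fc1cccc([CH:8]=[O:1])c1`

The question is how high the barrier of this step is, and how the quoted number moves when the level of theory or the medium is changed.

The diene carries a methyl group on C6 and a fluorine on C5, and its methylene ends, C2 and C9, stand next to these two atoms. In the partner, C8 is double-bonded to O1 and carries a benzene ring with a fluorine in the meta position. The reaction as drawn is `C[C:6](=[CH2:2])[C:5](F)=[CH2:9].Fc1cccc([CH:8]=[O:1])c1>>C[C:6]1=[C:5](F)[CH2:9][O:1][C@@H:8](c2cccc(F)c2)[CH2:2]1`.

As drawn, from left to right, this step is a hetero-Diels-Alder reaction of a diene with a heterodienophile.

Two bonds form, C2-C8 and C9-O1, so C2, C6, C5, C9, O1 and C8 close a six-membered ring. C6-C5 rises to a double bond. C2-C6 drops to a single bond. C5-C9 drops to a single bond. C8-O1 drops to a single bond. The methyl group and the fluorine end up on the new double bond of the ring. In the calculation, the reacting atoms of the transition state form a ring of six atoms, and its shape is exo.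

What remains open can be put as questions. How high is the climb to this saddle point? How far does that number move with the level of theory? How far does it move with the medium? Where does the step end?

The answer begins with a convention: the level is ωB97M-V/def2-TZVP//B3LYP-D3(BJ)/def2-SVP in the gas phase, the energies are given in electronic energy and a barrier is counted from the separated molecules, unless something else is named. On that basis the calculation arrives at a barrier of 28.8 kcal/mol at ωB97M-V/def2-TZVP//B3LYP-D3(BJ)/def2-SVP in the gas phase, in electronic energy, above the separated molecules.

Now the structures stay fixed and the electronic treatment is exchanged. Across the levels, the barrier in electronic energy above the separated molecules in the gas phase, always with the saddle point and the minima on both sides as optimised at B3LYP-D3(BJ)/def2-SVP, comes to 23.3 kcal/mol at B3LYP-D3(BJ)/def2-SVP, 22.5 kcal/mol at B3LYP-D3(BJ)/6-31G(d), 28.9 kcal/mol at M06-2X/def2-TZVP, 21.1 kcal/mol at PBE0-D3(BJ)/def2-SVP and 28.8 kcal/mol at ωB97M-V/def2-TZVP.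

Three comparisons with the level of the geometry come next. In the first, set against B3LYP-D3(BJ)/def2-SVP, B3LYP-D3(BJ)/6-31G(d)//B3LYP-D3(BJ)/def2-SVP moves the barrier, counted from the separated molecules, by 0.8 kcal/mol: the two values count as about the same; both barriers are in electronic energy in the gas phase. In the second, set against B3LYP-D3(BJ)/def2-SVP, M06-2X/def2-TZVP//B3LYP-D3(BJ)/def2-SVP raises the barrier, counted from the separated molecules, by 5.6 kcal/mol; both barriers are in electronic energy in the gas phase. In the third, set against B3LYP-D3(BJ)/def2-SVP, PBE0-D3(BJ)/def2-SVP//B3LYP-D3(BJ)/def2-SVP lowers the barrier, counted from the separated molecules, by 2.2 kcal/mol; both barriers are in electronic energy in the gas phase.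

The medium comes last, with two solvents, each in two continuum models. For the first solvent, the barrier, counted from the separated molecules, moves by 0.7 kcal/mol on the way from the gas phase into a conductor-like polarizable continuum model of acetonitrile, at B3LYP-D3(BJ)/def2-SVP, in electronic energy: the two values count as about the same. In its second model, the barrier, counted from the separated molecules, moves by 0.1 kcal/mol on the way from the gas phase into the SMD (solvation model based on density) continuum model of acetonitrile, at B3LYP-D3(BJ)/def2-SVP, in electronic energy: the two values count as about the same. For the other solvent, the barrier, counted from the separated molecules, moves by 0.4 kcal/mol on the way from the gas phase into a conductor-like polarizable continuum model of toluene, at B3LYP-D3(BJ)/def2-SVP, in electronic energy: the two values count as about the same. In its second model, the barrier, counted from the separated molecules, moves by 0.4 kcal/mol on the way from the gas phase into the SMD (solvation model based on density) continuum model of toluene, at B3LYP-D3(BJ)/def2-SVP, in electronic energy: the two values count as about the same.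

That leaves the end of the path.

The step has a reaction energy of -21.3 kcal/mol at ωB97M-V/def2-TZVP//B3LYP-D3(BJ)/def2-SVP in the gas phase, in electronic energy, between the minima at the two ends of the path.

The path shows a reaction energy of -18.5 kcal/mol at B3LYP-D3(BJ)/def2-SVP in the gas phase, in electronic energy, between the minima at the two ends of the path.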